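The bonds to make and break, named by their atom labels, come straight off this drawing: `N#C[c:2]1[cH:4][cH:8]o[cH:1]1.C=C[CH:6]=[O:7]>>C=C[C@H:6]1[C@@H:8]2O[C@@H:1]([C:2](C#N)=[CH:4]2)[O:7]1`. As drawn, from left to right, this step is a hetero-Diels-Alder reaction of a diene with a heterodienophile.

On the left stand two molecules. The diene is `N#C[c:2]1[cH:4][cH:8]o[cH:1]1`, a furan ring with a cyano group on C2. C1 and C8 are the two ends of the diene, and each carries one hydrogen, as does C4. The partner is `C=C[CH:6]=[O:7]`, acrolein, and the part of it that reacts is the carbon-oxygen double bond C6-O7. C6 is the aldehyde carbon, with one hydrogen and a vinyl group on it, and O7 is the carbonyl oxygen.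

Two bonds form. C8-C6 is a new carbon-carbon bond between one end of the diene and the aldehyde carbon, and C1-O7 is a new carbon-oxygen bond between the other end and the carbonyl oxygen. No connection between atoms is lost outright; the changes elsewhere are in the double bonds. C6-O7 drops to a single bond. C8-C4 drops to a single bond, C2-C1 drops to a single bond, and C4-C2 rises to a double bond.

On the right stands one molecule, `C=C[C@@H:6]1[O:7][C@H:1]2O[C@@H:8]1[CH:4]=[C:2]2C#N`. Its new six-membered ring runs through C8, C4, C2, C1, O7 and C6, and the furan oxygen now bridges C1 and C8. C1 ends up carrying two oxygens, the furan oxygen and O7.

In this class two molecules become one; energies, geometries and harmonic frequencies alike come from B3LYP-D3(BJ)/def2-SVP, gas phase; the two reaction energies told here are taken between the separate, relaxed molecules of the two sides, as the product side's energy less the reactant side's; each species counts as an ideal gas at 1 atm, 298.15 K. This step has an electronic reaction energy of 8.8 kcal/mol; in free energy it stands at 25.8 kcal/mol: a correction of +17.0 kcal/mol. The entropy term alone comes to +14.5 kcal/mol: the product is one molecule where two moved and turned freely, and that motion is now vibration; beside the entropy term stands +2.5 kcal/mol of zero-point energy and thermal enthalpy. Taking every class together, over 22,021 computed steps in which two molecules become one, none larger than 28 non-hydrogen atoms, +18.1 kcal/mol is the median correction, and from +16.1 kcal/mol to +19.7 kcal/mol lie four in five; where no class is known, add 18.1 kcal/mol to the electronic reaction energy and keep a margin of 2.0 kcal/mol. The margin is too narrow for some kinds of joining, though, whose correction is only about 15 kcal/mol. In this one class 648 steps are counted: median correction +18.7 kcal/mol, four fifths of them between +17.1 kcal/mol and +19.4 kcal/mol; this step lies under that range. On a further step of the class the estimate of the reaction energy in free energy is its electronic reaction energy plus 18.7 kcal/mol, give or take 1.6 kcal/mol, that range's farthest reach from its median; the two margins come from how far the corrections scatter; the error of the level itself is in neither. For this step the coarser estimate is 26.9 kcal/mol, the computed value 25.8 kcal/mol: 1.1 kcal/mol away, inside the coarser rule's margin of 2.0 kcal/mol. The class's rule yields 8.8 kcal/mol plus 18.7 kcal/mol, that is 27.5 kcal/mol, and leaves 1.7 kcal/mol to the computed 25.8 kcal/mol: outside the class's margin of 1.6 kcal/mol; here the coarser rule comes nearer.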